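Let us put the whole step on the board, left to right: `C[N-:7][N+:1]#[C:8]C(F)(F)F.COC[N:6]=[CH2:4]>>COC[N:6]1[C:8](C(F)(F)F)=[N:1][N:7](C)[CH2:4]1`. We take the left partner on its own, `C[N-:7][N+:1]#[C:8]C(F)(F)F`. A methyl group sits on N7, and N7 carries the formal negative charge. Its neighbour N1 carries the formal positive charge and is joined to C8 by a triple bond. C8 bears the trifluoromethyl group. So the chain of reacting atoms runs N7, N1, C8, with a group on each end and none on N1. The other partner is `COC[N:6]=[CH2:4]`. Here N6 bears a methoxymethyl group, and C4 is a methylene end with two hydrogens, doubly bonded to N6.

As drawn, from left to right, this step is a 1,3-dipolar cycloaddition of a nitrile imine to an imine.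

Two bonds form as drawn, C8-N6 and N7-C4. The product `COC[N:6]1[CH2:4][N:7](C)[N:1]=[C:8]1C(F)(F)F` holds a five-membered ring. In that ring C8 keeps the trifluoromethyl group, N7 keeps its methyl group, N6 keeps the methoxymethyl group, and C4 stands between N6 and N7 as a ring methylene. C8-N1, drawn triple on the left, is drawn double on the right. N6-C4 drops to a single bond. The formal charges on N7 and N1 are gone in the product.

We fix our terms now, ahead of the walk along the path. Energies are given in electronic energy at B3LYP-D3(BJ)/def2-SVP in the gas phase, unless something else is named, and a barrier is counted from the complex of the two partners. The charges are IAO charges and the bond orders are of Wiberg's kind, in the IAO basis.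

Take the two pairs of atoms that carry the new bonds, C8 with N6 and N7 with C4. 1% into the stretch of the path in which the bonds change, the electronic energy at B3LYP-D3(BJ)/def2-SVP in the gas phase stands at 2.5 kcal/mol above the complex of the two partners; C8-N6 is 2.35 Å long (bond order 0.11), N7-C4 is 3.03 Å long (0.03).

Where on the way does the transition state lie? The transition state lies at 10% of the stretch of the path in which the bonds change. And how high does it stand? The saddle point carries a barrier of 3.5 kcal/mol in electronic energy above the complex of the two partners at B3LYP-D3(BJ)/def2-SVP in the gas phase. Beside it stands a barrier of 5.5 kcal/mol in electronic energy above the complex of the two partners at ωB97M-V/def2-TZVP//B3LYP-D3(BJ)/def2-SVP in the gas phase.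

How far have the bond changes come at that saddle point? Judged by how far the bond changes have come at the transition state, 14% on average (under 40% early, over 60% late), the transition state is early; the per cent of the stretch says where it lies on the way, which is another measure. Which of the two new bonds has come further there? At the transition state, N7-C4 is less advanced than C8-N6.

Do C8-N6 and N7-C4 change together or one after the other? Along the path N7-C4 lags behind C8-N6. At what point is each of them half changed? C8-N6 is half changed at 19% of the stretch of the path in which the bonds change, and N7-C4 is half changed at 78% of that stretch. The path runs in two stages through a single transition state, with no minimum between them.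

We return to the atoms of C8-N6 and N7-C4 at the midpoint of the stretch. 50% into the stretch of the path in which the bonds change, the electronic energy at B3LYP-D3(BJ)/def2-SVP in the gas phase stands at 18.7 kcal/mol below the complex of the two partners; C8-N6 is 1.43 Å long (bond order 1.00), N7-C4 is 2.51 Å long (0.23).

From the point at 50% of that stretch the energy has 40.7 kcal/mol yet to fall to the minimum at the product end of the path. For the whole step the calculation gives a reaction energy of -59.4 kcal/mol in electronic energy between the minima at the two ends of the path at B3LYP-D3(BJ)/def2-SVP in the gas phase.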